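`CC[S:5][O:1][CH2:7][C:2]#[CH:4]`

I start with what sits where. An ethyl group sits on S5. S5 is bonded to O1. O1 is bonded to the methylene carbon C7. C7 is joined to C2, and C2 is triply bonded to C4, a terminal carbon that carries one hydrogen. The step as drawn: `CC[S:5][O:1][CH2:7][C:2]#[CH:4]>>CC[S@@:5]([CH:4]=[C:2]=[CH2:7])=[O:1]`. I read the changes off the drawing. C4-S5 forms. C7-O1 breaks. C2-C7 rises to a double bond. O1-S5 rises to a double bond. C4-C2 goes from triple to double in the drawing. The ethyl group stays on S5, and O1 stays on S5 as well. That much I can commit to.

The step drawn here, read from left to right, is a [2,3]-sigmatropic rearrangement of a propargylic sulfenate to an allenyl sulfoxide.

Now I take the forecast. The forecaster reasoned that a shift through a ring of five atoms would run in one stage. The forecaster argued that the sulfur lone pair should attack C4 and lead the electron flow. It expected C4-S5 to change before C7-O1. The forecaster reasoned that trading a weak sulfur-oxygen single bond for a strong double bond would give the step a large driving force. It concluded that the transition state should be early. It guessed a figure for the barrier from that same bias.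

I walk the path from the reactant end. What follows is electronic energy at B3LYP-D3(BJ)/def2-SVP in the gas phase wherever nothing else is named, with each barrier counted from the minimum at the reactant end of the path. The charges are IAO charges and the bond orders are of Wiberg's kind, in the IAO basis. I begin with S5 and C4, and with O1 on C7. At 2% of the stretch of the path in which the bonds change the electronic energy at B3LYP-D3(BJ)/def2-SVP in the gas phase is 9.8 kcal/mol above the minimum at the reactant end of the path, with C4-S5 at 2.89 Å (bond order 0.04), C7-O1 at 1.47 Å (0.89).

Where does the transition state lie? The transition state comes at 45% of the stretch of the path in which the bonds change. On position, the blind forecast that the transition state would be early does not hold: judged by how far the bond changes have come at the transition state, 50% on average (under 40% early, over 60% late), the transition state is central; the per cent of the stretch says where it lies on the way, which is another measure.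

Do C4-S5 and C7-O1 change together or one after the other? At the transition state, C4-S5 and C7-O1 are about equally far along. The sequence: the blind forecast that C4-S5 would change before C7-O1 along the path stays open: the calculation does not settle it. The forecast that the path would run in one stage holds: along the path the bonds change in one stage.

How high is the top of the path? The calculation gives a barrier of 22.4 kcal/mol in electronic energy above the minimum at the reactant end of the path at ωB97M-V/def2-TZVP//B3LYP-D3(BJ)/def2-SVP in the gas phase. Beside it stands a barrier of 21.6 kcal/mol in electronic energy above the minimum at the reactant end of the path at B3LYP-D3(BJ)/def2-SVP in the gas phase. The blind forecast of 21.0 kcal/mol for the barrier in electronic energy above the minimum at the reactant end of the path at B3LYP-D3(BJ)/def2-SVP in the gas phase was 0.6 kcal/mol too low, which counts as a hit.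

Now I go past the top and look at C4-S5 and C7-O1 once more. At 74% of the stretch of the path in which the bonds change the electronic energy at B3LYP-D3(BJ)/def2-SVP in the gas phase is 14.7 kcal/mol above the minimum at the reactant end of the path, with C4-S5 at 1.96 Å (bond order 0.70), C7-O1 at 2.36 Å (0.14).

The point at 74% of that stretch is not the path's end: its energy stands 10.2 kcal/mol above the minimum at the product end of the path. The step carries a 4.5 kcal/mol reaction energy in electronic energy between the minima at the two ends of the path at B3LYP-D3(BJ)/def2-SVP in the gas phase. Oxidised sulfur needs a larger basis than def2-SVP. On the same geometries the more reliable ωB97M-V/def2-TZVP gives this step a reaction energy of -4.5 kcal/mol. In electronic energy the step is therefore downhill, not uphill.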